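The bonds to be made and broken stand in the drawn reaction `C=[C:6]([O:4]O)[CH2:5][C:3](=O)O>>C=[C:6]=[CH2:5].O=[C:3](O)[O:4]O`, at the labelled atoms C3, O4, C5 and C6. The class of this step gathers steps that start from one molecule, drawn from two public data sets and recomputed alike, in each of which, as here, a carbon-oxygen bond forms, a carbon-carbon bond breaks, a carbon-oxygen bond breaks and a carbon-carbon single bond becomes a double bond. Of a structure only the changing bonds, and which of them have an atom in common, decide on membership; 10 non-hydrogen atoms is the largest member's size. The reactant is a carboxylic acid with a chain of four carbons. The chain runs from the carboxyl carbon C3 through the methylene carbon C5 to C6, and C6 is joined by a double bond to an unlabelled terminal methylene. C6 also bears a hydroperoxy group, attached through its inner oxygen O4. C3 carries a carbonyl oxygen and a hydroxyl group besides its bond to C5. One bond forms: C3-O4 joins the carboxyl carbon to the inner oxygen of the hydroperoxy group. Two bonds break, C5-C3 and C6-O4, and C5-C6 rises to a double bond. At the saddle point the reacting atoms C3, O4, C6 and C5 make up a ring of four atoms. Two molecules come out of the step. One is allene, `C=[C:6]=[CH2:5]`, in which C6 now stands between two double bonds and C5 is a methylene end. The other is `O=[C:3](O)[O:4]O`, in which C3 bears the hydroperoxy group through O4, beside its carbonyl oxygen and hydroxyl group. Electronic energies in the gas phase, barriers from the minimum at the reactant end of the path; both levels on geometries from B3LYP-D3(BJ)/def2-SVP. The barrier of this step: 76.7 kcal/mol at B3LYP-D3(BJ)/def2-SVP; 77.8 kcal/mol at ωB97M-V/def2-TZVP; the move, +1.1 kcal/mol. That move has a median of +3.6 kcal/mol in its class (343 steps computed alike) and runs from +0.9 kcal/mol to +6.6 kcal/mol in eight of ten: this step lies inside that span. The barrier at ωB97M-V/def2-TZVP of a next step computed alike is estimated by its barrier at B3LYP-D3(BJ)/def2-SVP with the class's median added, give or take 3.0 kcal/mol: it held in eight of ten or more of these steps. Taken as it is, this step's barrier at B3LYP-D3(BJ)/def2-SVP misses the one at ωB97M-V/def2-TZVP by 1.1 kcal/mol; with the median added it reads 80.3 kcal/mol and misses by 2.5 kcal/mol: within the allowance; on this step the median added makes the miss larger, not smaller. This step is one of the 343 steps counted.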